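The forecaster had the structures, the bonds that change and the setting of the calculation, and no number from it. The reaction as drawn is `c1(/C(C)=N/Nc2cc(C)ccc2)cc2c(c([c:2]1[O-:6])/C(C)=N/Nc1cc(C)ccc1)oc(=O)cc2C.c1cc([CH2:1][Br:7])ccc1F>>[O:6]([c:2]1c(/C(=N/Nc2cccc(C)c2)C)cc2c(c1/C(=N/Nc1cccc(c1)C)C)oc(cc2C)=O)[CH2:1]c1ccc(F)cc1.[Br-:7]`. The substrate has its formal negative charge on O6, bonded to C2, and both ring neighbours of C2 carry a hydrazone group. The fluorobenzyl bromide has Br7 on the methylene carbon C1. O6-C1 forms and C1-Br7 breaks, and in the product Br7 is a bromide ion. In kind, the step is a substitution of halide by an aryloxide.

How high should the barrier be? The forecaster reasoned that the oxygen would be a weakened nucleophile. Its charge was expected to spread into the coumarin ring system and the two hydrazone groups. The forecaster mistakenly supposed that the two ortho groups might also hold the oxygen through their nitrogen-hydrogen groups, and that those contacts would be partly lost at the new bond, but in the E hydrazones drawn those hydrogens cannot reach O6. The forecaster also thought the two partners would bind well to each other, and that this would enlarge the barrier. Against that, a benzylic carbon should be a very good centre for substitution, and bromide should be an excellent leaving group. The para fluorine should matter little. The forecaster judged that these factors would balance in one figure.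

How stretched should the two bonds be at the saddle point? The forecaster reasoned that a weak, stabilized nucleophile would give a somewhat late and loose transition state. It expected C1-Br7 to be stretched well beyond its normal length. O6-C1 should be long beside the same bond in the product ether.

What does the calculation give for the barrier? OrbMol v2 (a neural network potential) produced energies and structures. Counting starts at the partners' complex, in gas-phase free energy (298 K, 1 atm, low modes after Grimme), where nothing else is named. This step carries a 17.8 kcal/mol barrier. The blind forecast of 16.0 kcal/mol for the barrier ended up 1.8 kcal/mol too low. The path started from a single initial conformer.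

What of the bonding at the transition state? The charges and the Wiberg bond orders come from GFN2-xTB. The structure has a bond order of 0.26 for O6-C1 at the transition state and a bond order of 0.51 for C1-Br7, beside a bond order of 1.42 for C2-O6. Between the partners, the substrate has given up charge at the transition state, and the fluorobenzyl bromide has taken up charge at the saddle point.

And the lengths of the two changing bonds? For the bond to bromine, the calculation holds a C1-Br7 distance of 1.98 Å at the reactant end and a C1-Br7 distance of 2.46 Å at the saddle point. The forecast of 2.38 Å for C1-Br7 lay 0.08 Å too short. On the oxygen side stand an O6-C1 distance of 1.44 Å at the product end and an O6-C1 distance of 2.08 Å in the transition state. The forecast of 2.00 Å for O6-C1 turned out 0.08 Å too short. The potential was fitted to ωB97M-V in def2-TZVPD.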